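`C[C:10](=[O:7])[C:6](c1cccnc1)=[C:2]=[O:4].[CH2:3]=[O:8]`

What changes in this formaldehyde addition, you ask, when the group on C6 is a 3-pyridyl ring in place of an isobutyl chain?

Look first at what is drawn. C6 carries the varied group, and C6 is bonded to both the ketene carbon C2 and the acetyl carbon C10. The 3-pyridyl member is `C[C:10](=[O:7])[C:6](c1cccnc1)=[C:2]=[O:4].[CH2:3]=[O:8]>>C[C:10]1=[C:6](c2cccnc2)[C:2](=[O:4])[O:8][CH2:3][O:7]1`, and the isobutyl member starts from `C[C:10](=[O:7])[C:6](=[C:2]=[O:4])CC(C)C` with the same formaldehyde, `[CH2:3]=[O:8]`. Two bonds form, O7-C3 and C2-O8, and they close a ring. C10-C6 rises to a double bond, while O7-C10, C6-C2 and C3-O8 each drop to a single bond. The varied group therefore stands on an atom whose bonds change, and next to C2, one end of a forming bond. C6 itself belongs to neither forming bond.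

The forecaster pictured C2 as the electrophilic site that O8 would approach. It reasoned that the 3-pyridyl ring would withdraw electrons through its ring nitrogen and make C2 more electrophilic. It expected the ring to spread developing negative character as well. The isobutyl group was thought to donate weakly and dull C2 toward O8. The forecaster argued that the ring would also stabilise the ketene by conjugation and that losing this would partly cancel the advantage. The forecaster concluded that the 3-pyridyl member would have the lower barrier, and it guessed a figure for the gap.

What follows is electronic energy at ωB97M-V/def2-TZVP on geometries from B3LYP-D3(BJ)/def2-SVP in the gas phase wherever nothing else is named, with each barrier counted from the separated molecules. The blind forecast that the 3-pyridyl member would have the lower barrier holds: the barrier in electronic energy above the separated molecules at ωB97M-V/def2-TZVP//B3LYP-D3(BJ)/def2-SVP in the gas phase for the 3-pyridyl member, 4.8 kcal/mol, is lower than that for the isobutyl member, 6.5 kcal/mol. Set as one difference, the barrier in electronic energy above the separated molecules at ωB97M-V/def2-TZVP//B3LYP-D3(BJ)/def2-SVP in the gas phase of the isobutyl member lies 1.7 kcal/mol above that of the 3-pyridyl member. For the size of that difference, the blind forecast of 1.5 kcal/mol for the gap by which the 3-pyridyl member would lie below the other, both barriers taken in electronic energy above the separated molecules at ωB97M-V/def2-TZVP//B3LYP-D3(BJ)/def2-SVP in the gas phase, came out 0.2 kcal/mol too small, which counts as a hit.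

Now the transition state of each member. The bond orders are of Wiberg's kind, in the IAO basis, at B3LYP-D3(BJ)/def2-SVP. The two bonds to ask about are the forming ones, C2-O8 at the atom beside the varied group and O7-C3 at the acetyl oxygen. Taking the bond from the acetyl oxygen, O7-C3 has covered 18% of the way to its product bond order at the transition state of the 3-pyridyl member, and O7-C3 has covered 23% of the way to its product bond order at the transition state of the isobutyl member. Now C2-O8 beside it, member by member: O7-C3 and C2-O8 are about equally far along at the transition state of the 3-pyridyl member, and O7-C3 and C2-O8 are about equally far along at the transition state of the isobutyl member. The two members are about the same in the mean share of their change in bond order that the two forming bonds have made and the share of its change in bond order that C2-O8 has made, all at the transition state.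

How evenly do the bonds change across each step? The calculation assigns a synchronicity of 0.98 at the transition state of the 3-pyridyl member and a synchronicity of 0.93 at the transition state of the isobutyl member. Where on the path does the saddle point sit? The transition state is early in both members. And where does the step end? The reaction energy in electronic energy between the separate, relaxed molecules of the two sides at ωB97M-V/def2-TZVP//B3LYP-D3(BJ)/def2-SVP in the gas phase for the isobutyl member, -36.0 kcal/mol, is higher than that for the 3-pyridyl member, -37.5 kcal/mol.

One look at the level on which the geometries were optimised closes the comparison: the barrier in electronic energy above the separated molecules at B3LYP-D3(BJ)/def2-SVP in the gas phase for the 3-pyridyl member, 1.2 kcal/mol, and that for the isobutyl member, 2.2 kcal/mol, are about the same.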